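Good morning. Take the step as drawn and read it with me, straight from the structures: `CC(C)C/[N:4]=[CH:9]/[N-:3][N+:1]#[C:8]C>>CC(C)C[n:4]1[c:8](C)[n:1][n:3][cH:9]1`. Start on the left and go through the atoms that react. N4 carries an isobutyl group and is double-bonded to C9. C9 carries one hydrogen and is joined by a single bond to N3. N3 is bonded to N1, and N1 is triple-bonded to C8, which carries a methyl group. Now look at the formal charges, which you can read off the drawing: N1 is positive and N3 is negative, so the reactant is neutral overall.

Turn to the right-hand side. N4 still holds the isobutyl group, C8 still holds the methyl group, and C9 still holds its hydrogen. The new bond is C8-N4, and it joins the two ends of the chain. You can walk round the ring yourself: from N4 to C8, on to N1, to N3, to C9 and back to N4. The product holds a five-membered ring. The structure on the right carries no formal charges.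

As drawn, from left to right, this step is a ring closure of an N-imidoyl nitrile imine to a 4H-1,2,4-triazole.

We need two conventions for the walk along the path. The level is B3LYP-D3(BJ)/def2-SVP in the gas phase, the energies are given in electronic energy and a barrier is counted from the minimum at the reactant end of the path, unless something else is named. Bond orders are Wiberg bond orders in the IAO basis and charges are IAO charges.

Now follow the reaction from the reactant end. Where does the transition state lie? The transition state is reached at 16% of the stretch of the path in which the bonds change. Judged by how far the bond change has come at the transition state, 12% (under 40% early, over 60% late), the transition state is early; the per cent of the stretch says where it lies on the way, which is another measure. How far has C8-N4 come at that point? At 16% of the stretch of the path in which the bonds change, the electronic energy at B3LYP-D3(BJ)/def2-SVP in the gas phase is 6.0 kcal/mol above the minimum at the reactant end of the path, with C8-N4 at 2.46 Å (bond order 0.20). How high is the barrier? The calculation gives a 6.0 kcal/mol barrier above the minimum at the reactant end of the path, in electronic energy at B3LYP-D3(BJ)/def2-SVP in the gas phase. Beside it stands a 4.3 kcal/mol barrier above the minimum at the reactant end of the path, in electronic energy at ωB97M-V/def2-TZVP//B3LYP-D3(BJ)/def2-SVP in the gas phase. The path runs in one stage.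

Now go on along the path and look at C8-N4 again: at 51% of the stretch of the path in which the bonds change, the electronic energy at B3LYP-D3(BJ)/def2-SVP in the gas phase is 0.5 kcal/mol below the minimum at the reactant end of the path, with C8-N4 at 2.05 Å (bond order 0.56). The path goes on beyond the point at 51% of that stretch: the energy there is still 53.6 kcal/mol above the minimum at the product end of the path. The whole step carries a -54.1 kcal/mol reaction energy between the minima at the two ends of the path, in electronic energy at B3LYP-D3(BJ)/def2-SVP in the gas phase. B3LYP-D3(BJ)/def2-SVP puts this step's reaction energy too high: on the same geometries ωB97M-V/def2-TZVP gives -61.6 kcal/mol.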